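`CS[CH:2]=[C:9]=O.CS[CH:1]=[C:8]=O`

C2-C8 and C9-C1 are the bonds that have to be made in `CS[CH:2]=[C:9]=O.CS[CH:1]=[C:8]=O>>CS[C@H:2]1[C:9](=O)[C@H:1](SC)[C:8]1=O`.

As drawn, from left to right, this step is a [2+2] cycloaddition of two ketenes to a cyclobutane-1,3-dione.

What has to give way in exchange? C2-C9 drops to a single bond, and C1-C8 drops to a single bond. Each of these is drawn double in its ketene. No atom leaves: the product holds every atom of both reactants.

What are the two reactants? They are one and the same compound, methylthioketene, drawn twice with different labels. In one copy, C2 carries the sulfur of a methylthio group and one hydrogen, and C9 carries the oxygen. In the other copy, C1 and C8 have those same roles.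

Which atom meets which? Each new bond joins a sulfur-bearing carbon of one ketene to the oxygen-bearing carbon of the other.

What does the product look like? It is a four-membered carbocycle in which C2 and C1 stand opposite each other, as do the carbonyl carbons C9 and C8. Its configuration is drawn as defined at both C2 and C1.

Every barrier here is an electronic energy at B3LYP-D3(BJ)/def2-SVP; a solvent model enters by single points alone, on the geometries optimised in the gas phase; barriers are heights above the separated molecules.

For this step a barrier of 13.5 kcal/mol in the gas phase stands beside one of 10.3 kcal/mol in a conductor-like polarizable continuum model of acetonitrile; that makes a shift of -3.2 kcal/mol.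

In the class as counted, 45 steps, the median of the shifts is -4.7 kcal/mol, and -6.5 kcal/mol to -3.3 kcal/mol is the span of eight in ten; this step belongs to those counted and lies above that span.

Where a further step of this class comes in, take 4.7 kcal/mol off the value in the gas phase, and the result estimates that step's barrier in the conductor-like model of acetonitrile; that estimate has a margin of 1.8 kcal/mol, the farthest that the span runs from its median; the margin speaks of the shift alone and leaves open whether the continuum model is right.

This step's barrier by the rule is 13.5 kcal/mol less 4.7 kcal/mol, which is 8.8 kcal/mol; in the conductor-like model of acetonitrile the calculation finds 10.3 kcal/mol, a distance of 1.5 kcal/mol, inside the margin; the barrier in the gas phase, left as it is, lies 3.2 kcal/mol from the value computed in the conductor-like model of acetonitrile; a step past the span's end nearer the median may still be inside the margin, which goes by the longer side.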